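Note to self, starting from the groups at the reacting atoms in `C[c:2]1nc[cH:7][n:1][n:5]1.Cl[C:4]#[CH:6]>>C[c:2]1nc[cH:7][c:4](Cl)[cH:6]1.[N:1]#[N:5]`: a methyl group stands on C2 of the triazine, chlorine on C4 of the alkyne, and C7 and C6 each carry a hydrogen. The step drawn here, read from left to right, is a Diels-Alder reaction of a triazine or pyridazine with an alkyne in which dinitrogen leaves in the same kinetic step. From the saddle point the path followed at this level leads down to the aromatic ring and dinitrogen and passes the bicyclic adduct's geometry without stopping at a minimum. Now the pieces. The triazine `C[c:2]1nc[cH:7][n:1][n:5]1` is a six-membered ring with three nitrogens, and C2 and C7 stand opposite each other in it. C2 is bonded to N5, C7 is bonded to N1, and N5 and N1 are neighbours. The alkyne `[CH:6]#[C:4]Cl` brings C4 and C6, joined by a triple bond. C2-C6 forms and C7-C4 forms, which puts the alkyne's two carbons across the ring. C2-N5 breaks and N1-C7 breaks, and N5 and N1 leave as dinitrogen, `[N:1]#[N:5]`. New in `C[c:2]1[cH:6][c:4](Cl)[cH:7]cn1` is a pyridine ring: C6 and C4 stand where N5 and N1 stood, C6-C4 is now a ring bond, and the ring nitrogen is the unlabelled one of the triazine. Geometries from B3LYP-D3(BJ)/def2-SVP; on them electronic energies in the gas phase, barriers from the separated molecules. At B3LYP-D3(BJ)/def2-SVP this step's barrier is 21.2 kcal/mol, at ωB97M-V/def2-TZVP 24.8 kcal/mol: a move by +3.6 kcal/mol. For that change the class's median is +4.1 kcal/mol over 296 steps computed alike; eight of ten lie between +3.0 kcal/mol and +6.4 kcal/mol; this step lies inside that span. For a next step computed alike, put the ωB97M-V/def2-TZVP barrier at the B3LYP-D3(BJ)/def2-SVP barrier plus the class's median, allowance 2.3 kcal/mol: in the class itself that held for eight of ten or more of the steps. Before anything is added, this step's two barriers stand 3.6 kcal/mol apart; once the median is added the distance is 0.5 kcal/mol (the sum: 25.3 kcal/mol): within the allowance. This step is one of the 296 steps counted.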